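`c1coc(S[C:4]([O:9][CH2:6][CH:5]=[CH2:3])=[S:7])n1`

An allyl group sits on O9, and the neighbouring carbon C4 carries a sulfur atom that leads on to an oxazole ring, attached at the ring carbon between its oxygen and its nitrogen. Both ends of the allyl chain are unsubstituted methylene carbons, and its middle carbon C5 bears one hydrogen. With its reacting atoms labelled, the step is drawn as `c1coc(S[C:4]([O:9][CH2:6][CH:5]=[CH2:3])=[S:7])n1>>c1coc(S[C:4](=[O:9])[S:7][CH2:3][CH:5]=[CH2:6])n1`. The step drawn here, read from left to right, is a [3,3] rearrangement of an O-allylic thiono compound to the S-allylic thiolo compound, drawn as one step.

On the left stands `[CH2:3]=[CH:5][CH2:6][O:9][C:4](=[S:7])Sc1ncco1`, where C4 bears a double bond to sulfur, S7, and the allyl chain runs from O9 through C6 and C5 to the terminal carbon C3. On the right stands `[CH2:6]=[CH:5][CH2:3][S:7][C:4](=[O:9])Sc1ncco1`, where C4 bears a double bond to oxygen, O9, and the allyl chain hangs on S7 through C3, with C6 as its terminal carbon. The chain has changed the end by which it is held. S7-C3 is the new bond on the product side, and O9-C6 is gone. On the left S7 has a single partner, C4; on the right it has two. At the central carbon, C4-O9 rises to a double bond and S7-C4 drops to a single bond. In the chain, C6-C5 rises to a double bond and C5-C3 drops to a single bond.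

The level is B3LYP-D3(BJ)/def2-SVP in the gas phase, for geometries and harmonic frequencies too; the two reaction energies told here are taken between the reactant and the product, each at its lowest located minimum, as the product side's energy less the reactant side's; in this class one molecule becomes another. In electronic energy the reaction energy is -12.5 kcal/mol, with zero-point energy -13.2 kcal/mol: this step's correction comes to -0.7 kcal/mol. Zero-point energy is what vibrations hold even at absolute zero; the number of molecules stays the same, so no free motion is traded for vibration: the correction comes from vibrations that have grown stiffer or softer. For the 14,077 computed steps of whatever class in which one molecule becomes another, the largest with 26 non-hydrogen atoms, the correction has a median of 0.0 kcal/mol, and four in five lie between -0.9 kcal/mol and +1.8 kcal/mol; for a step whose class is not counted, that gives: the electronic reaction energy as it stands, margin 1.8 kcal/mol. For the 344 steps counted in this class alone the correction has a median of -0.8 kcal/mol and spans -1.0 kcal/mol to -0.7 kcal/mol in four cases of five; this step's own correction lies at the upper end of that range. The finer rule puts the reaction energy with zero-point energy of a further step of the class at its electronic reaction energy less 0.8 kcal/mol, margin 0.2 kcal/mol, that range's farthest reach from its median; it is the correction's spread that the margin measures: how accurate the reaction energy is at this level is another matter. Worked on this step, the rule by the count of molecules keeps -12.5 kcal/mol; computed: -13.2 kcal/mol; 0.7 kcal/mol apart, inside the count's margin of 1.8 kcal/mol. Worked with the class's median, -12.5 kcal/mol less 0.8 kcal/mol comes to -13.3 kcal/mol, 0.1 kcal/mol from the computed -13.2 kcal/mol, inside the class's margin of 0.2 kcal/mol; on this step the class's rule is the closer of the two.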